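`[CH:2]#[N+:6][CH2-:3].COC(=O)O[C:1]1=[CH:9]CCCC1`

The bonds I have to make are C2-C1 and C3-C9, in `[CH:2]#[N+:6][CH2-:3].COC(=O)O[C:1]1=[CH:9]CCCC1>>COC(=O)O[C@@:1]12CCCC[C@@H:9]1[CH2:3][N:6]=[CH:2]2`. C2 is the carbon that bears one hydrogen and is triple-bonded to N6. C3 is the methylene carbon on the other side of N6, and it carries the formal minus charge, with the formal plus on N6. C1 and C9 are the two carbons of the ring double bond, and C1 also carries the carbonate oxygen. No bond has to break outright. C1-C9 drops to a single bond, and C2-N6 drops from a triple to a double bond. The product holds a five-membered ring fused to the six-membered one, with a nitrogen in the new ring.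

As drawn, from left to right, this step is a 1,3-dipolar cycloaddition of a nitrile ylide to an alkene.

I take the saddle point and the minima on both sides as optimised at B3LYP-D3(BJ)/def2-SVP. Every other level is a single point on those geometries. How high is the barrier? How much does that number change from level to level? I need energies now. What follows is electronic energy at B3LYP-D3(BJ)/def2-SVP in the gas phase, with each barrier counted from the separated molecules, wherever nothing else is named.

I start with the shifts, and I begin by keeping the functional and changing the basis set. There, from B3LYP-D3(BJ)/def2-SVP to B3LYP-D3(BJ)/def2-TZVP//B3LYP-D3(BJ)/def2-SVP the barrier, counted from the separated molecules, rises by 2.6 kcal/mol; both barriers are in electronic energy in the gas phase. Next I change the functional and keep that basis set. Here, from B3LYP-D3(BJ)/def2-SVP to PBE0-D3(BJ)/def2-TZVP//B3LYP-D3(BJ)/def2-SVP the barrier, counted from the separated molecules, rises by 1.4 kcal/mol; both barriers are in electronic energy in the gas phase. I take a third functional on the same basis set. In this case, from B3LYP-D3(BJ)/def2-SVP to ωB97X-D/def2-TZVP//B3LYP-D3(BJ)/def2-SVP the barrier, counted from the separated molecules, rises by 5.6 kcal/mol; both barriers are in electronic energy in the gas phase. The last move changes both functional and basis set. For that one, from B3LYP-D3(BJ)/def2-SVP to M06-2X/6-31G(d)//B3LYP-D3(BJ)/def2-SVP the barrier, counted from the separated molecules, moves by 0.3 kcal/mol: the two values count as about the same; both barriers are in electronic energy in the gas phase.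

Now I want the barriers themselves, in the same order. My starting value is a barrier that comes to 7.3 kcal/mol above the separated molecules, in electronic energy at B3LYP-D3(BJ)/def2-SVP in the gas phase. With the basis set changed, I write down a barrier that comes to 9.9 kcal/mol above the separated molecules, in electronic energy at B3LYP-D3(BJ)/def2-TZVP//B3LYP-D3(BJ)/def2-SVP in the gas phase. The next entry is a barrier that comes to 8.7 kcal/mol above the separated molecules, in electronic energy at PBE0-D3(BJ)/def2-TZVP//B3LYP-D3(BJ)/def2-SVP in the gas phase. The third functional gives a barrier that comes to 12.9 kcal/mol above the separated molecules, in electronic energy at ωB97X-D/def2-TZVP//B3LYP-D3(BJ)/def2-SVP in the gas phase. I close the list with a barrier that comes to 7.6 kcal/mol above the separated molecules, in electronic energy at M06-2X/6-31G(d)//B3LYP-D3(BJ)/def2-SVP in the gas phase.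

What about the two ends of the step? I keep the order. I begin with a reaction energy of -68.6 kcal/mol between the separate, relaxed molecules of the two sides, in electronic energy at B3LYP-D3(BJ)/def2-SVP in the gas phase. Then I note a reaction energy of -63.4 kcal/mol between the separate, relaxed molecules of the two sides, in electronic energy at B3LYP-D3(BJ)/def2-TZVP//B3LYP-D3(BJ)/def2-SVP in the gas phase. After that comes a reaction energy of -74.2 kcal/mol between the separate, relaxed molecules of the two sides, in electronic energy at PBE0-D3(BJ)/def2-TZVP//B3LYP-D3(BJ)/def2-SVP in the gas phase. The third functional gives a reaction energy of -72.4 kcal/mol between the separate, relaxed molecules of the two sides, in electronic energy at ωB97X-D/def2-TZVP//B3LYP-D3(BJ)/def2-SVP in the gas phase. I finish on a reaction energy of -78.8 kcal/mol between the separate, relaxed molecules of the two sides, in electronic energy at M06-2X/6-31G(d)//B3LYP-D3(BJ)/def2-SVP in the gas phase.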